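A: The forecaster pictured a single cyclic array of six atoms on seeing this: `CS[C:1]([O:7][CH2:5][C:2](Br)=[CH2:6])=[S:8]>>CS[C:1](=[O:7])[S:8][CH2:6][C:2](Br)=[CH2:5]`.

B: Walk me through the drawing before we get to any energy. What is attached to what?

A: On the left, C1 carries the methylthio group, a double bond to S8 and a single bond to O7. O7 leads through C5 to C2, and C2 carries the bromine and a double bond to C6. On the right, C1 has a double bond to O7, and S8 is bound to C6.

B: Then which bonds have to change?

A: S8-C6 forms and O7-C5 breaks. C1-O7 rises to a double bond and S8-C1 drops to a single bond. In the allyl part, C5-C2 rises to a double bond and C2-C6 drops to a single bond.

B: What name does the step go by?

A: As drawn, from left to right, this step is a concerted [3,3] rearrangement of an O-allylic thiono compound to the S-allylic thiolo compound.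

B: Which shape of the ring are we talking about?

A: The boat: at the saddle point, the six atoms lie roughly as in the boat form of cyclohexane.

B: How did the forecaster get from there to a barrier?

A: The forecaster reasoned that the boat would pay for eclipsing. It argued that the barrier should stay within reach because the thiocarbonyl sulfur would act as a large soft terminus and the allylic carbon-oxygen bond would be comparatively weak.

B: And the look of the transition state?

A: The forecaster argued that trading a thiocarbonyl group for a carbonyl group should release a good deal of energy, and it concluded that the transition state should be early. The forecaster expected O7-C5 to be stretched only moderately from its normal length. It reasoned that the large radius of sulfur would keep S8-C6 long and loose at the saddle point.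

B: Then let us go through the calculation. How high is the climb?

A: Barriers are counted from the minimum at the reactant end of the path; unless something else is named they are given in electronic energy, in the gas phase, at M06-2X/def2-TZVP//B3LYP-D3(BJ)/def2-SVP. The calculation gives a barrier of 32.9 kcal/mol in electronic energy above the minimum at the reactant end of the path at M06-2X/def2-TZVP//B3LYP-D3(BJ)/def2-SVP in the gas phase. The blind forecast of 30.0 kcal/mol for the barrier in electronic energy above the minimum at the reactant end of the path at M06-2X/def2-TZVP//B3LYP-D3(BJ)/def2-SVP in the gas phase came out 2.9 kcal/mol too low.

B: And how do the two ends of the path compare?

A: Between them stands a reaction energy in electronic energy between the minima at the two ends of the path at M06-2X/def2-TZVP//B3LYP-D3(BJ)/def2-SVP in the gas phase that comes to -11.6 kcal/mol.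

B: Now the geometry, beginning with the bond that breaks.

A: The reactant has an O7-C5 distance of 1.43 Å at the reactant end of the path, and the optimised saddle point has an O7-C5 distance of 1.86 Å at the transition state. The forecast of 2.05 Å for O7-C5 came out 0.19 Å too long.

B: What about the bond that forms?

A: The same structure shows an S8-C6 distance of 2.49 Å. The forecast of 2.55 Å for S8-C6 came out 0.06 Å too long, which counts as a hit. The new bond ends up at an S8-C6 distance of 1.84 Å at the product end of the path.

B: What motion carries the system across the saddle point?

A: The calculation finds a single imaginary frequency of 481i cm-1. Of the stretching of the two forming and breaking bonds in the imaginary mode, O7-C5 makes up 80%. Of the stretching of the two forming and breaking bonds in the imaginary mode, S8-C6 makes up 20%.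

B: Does the electron count on the ring atoms shift on the way up?

A: Charges are IAO charges and bond orders are Wiberg bond orders in the IAO basis, at B3LYP-D3(BJ)/def2-SVP. Oxygen goes from a charge of -0.29 e on O7 at the reactant end of the path to a charge of -0.37 e on O7 at the transition state. Sulfur goes from a charge of -0.19 e on S8 at the reactant end of the path to a charge of -0.15 e on S8 at the transition state. For the two allyl ends, C5 goes from a charge of -0.05 e on C5 at the reactant end of the path to a charge of -0.08 e on C5 at the transition state, and C6 goes from a charge of -0.27 e on C6 at the reactant end of the path to a charge of -0.20 e on C6 at the transition state.

B: Give me the bond orders around the ring at the saddle point.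

A: The two bonds at C1 show a bond order of 1.42 for C1-O7 and a bond order of 1.35 for S8-C1. The allyl part shows a bond order of 1.34 for C5-C2 and a bond order of 1.50 for C2-C6. The bonds being made and broken show a bond order of 0.36 for S8-C6 and a bond order of 0.45 for O7-C5.

B: How far along the way are those two?

A: S8-C6 has covered 37% of the way to its product bond order. O7-C5 has covered 50% of the way to its product bond order. The two forming and breaking bonds have made 44% of their change in bond order on average. The structure has a synchronicity of 0.85 at the transition state.

B: Is this one event along the path, or several?

A: Along the path the bonds change in one stage.

B: So what kind of saddle point is this?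

A: The blind forecast that the transition state would be early does not hold: this is a central transition state.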